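Which bonds have to be made and broken? Reading `C[S@+:4]([CH2-:2])[CH2:8][CH2:3]c1ccc(C#N)cc1>>C[S:4][CH3:2].N#Cc1ccc([CH:3]=[CH2:8])cc1`, H3-C2 forms, H3-C3 breaks and C8-S4 breaks.

The step drawn here, read from left to right, is an alpha',beta elimination of a free sulfonium ylide over five centres, the ylide carbon taking the beta hydrogen, giving an alkene and a sulfide.

What sits at the reacting atoms? S4 carries a formal positive charge and three carbons: a methyl group, C2 and C8. C2 is a methylene end with a formal negative charge, bonded to S4 as its one heavy neighbour. C8 is a methylene group between S4 and C3. C3 carries two hydrogens, H3 among them, and a benzene ring with a cyano group in the para position.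

What is new in the products? C2 bears three hydrogens and has become a methyl group, and S4 is a neutral sulfur between two methyl groups, in dimethyl sulfide. The formal charges are gone. C3-C8 rises to a double bond, and C3 and C8 now make up the vinyl group on the ring of the second product, C3 bearing one hydrogen fewer than in the reactant.

Both barriers are electronic energies in the gas phase, counted from the reactant at its lowest located minimum, on geometries from B3LYP-D3(BJ)/def2-SVP.

8.5 kcal/mol at B3LYP-D3(BJ)/def2-SVP, 15.8 kcal/mol at ωB97M-V/def2-TZVP: this step's barrier moves by +7.3 kcal/mol between the two. Its class, 62 steps computed alike, has a median of +9.0 kcal/mol for that change, with eight of ten from +7.3 kcal/mol to +10.2 kcal/mol: this step lies at the lower edge of that span. Take the barrier at B3LYP-D3(BJ)/def2-SVP of a next step computed alike and add the median of its class; the barrier at ωB97M-V/def2-TZVP should lie within 1.7 kcal/mol of that: for eight of ten or more of the counted steps the allowance was enough. This step's own barriers, 8.5 kcal/mol at B3LYP-D3(BJ)/def2-SVP and 15.8 kcal/mol at ωB97M-V/def2-TZVP, differ by 7.3 kcal/mol; with the median added the sum reads 17.5 kcal/mol and misses by 1.7 kcal/mol: within the allowance. The 62 steps counted include this step.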